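A: Every bond stays in place across this step, every stereocentre keeps its sense, and the start and the end share the same drawing. Here is the molecule: `c1cc(nn1C)-c1ccc(cc1)Cn1c2c(c(C([NH:2][C@H:5]3[CH2:4][CH2:8][O:6][C@@H:1]([OH:3])[C@@H:9]3[OH:7])=O)c1)nccc2`

B: The moving part is the six-membered ring C4-C8-O6-C1-C9-C5, with O6 as its sole ring oxygen. Around it sit the hydroxyl O3 on C1, the hydroxyl O7 on C9 carrying H7, and the amide nitrogen N2 on C5.

A: The amide carbonyl leads from N2 to a pyrrole ring fused to a pyridine ring, and a methylene on the pyrrole nitrogen carries a benzene ring capped by a methylated pyrazole.

B: The source of both geometries and energies is a neural network potential, OrbMol v2.

A: In the chair, O3 on C1 is equatorial, O7 on C9 is equatorial and N2 on C5 is equatorial.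

B: What happens here is a tetrahydropyran ring passing out of its chair.

A: The forecaster started from the ring at its most comfortable, with its substituents out of each other's way and the amide nitrogen N2 pointing away from the ring. It reasoned that leaving the chair forced torsions around the ring through eclipsing, and it took the bare oxygen-containing ring as its yardstick for both the barrier and the end point. It noted that the shorter carbon–oxygen bonds around O6 tightened the geometry a little, while the oxygen, lacking an axial hydrogen, eased some crowding. It judged that the weak chain of contacts among O3, O7 and N2 would be strained near the barrier, which pushed the barrier up a little. It then reasoned that in the twist-boat O3 could drift toward a pseudo-axial post and gain from the ring oxygen lone pair donating into the carbon–oxygen antibonding orbital, while the hydroxyl and amide reorganised into a tighter hydrogen bond. Those gains, it thought, took the end point somewhat below that of the parent ring, and the remote aryl and bicyclic tail simply followed along. It therefore committed to a barrier near the parent value and a slightly reduced end energy.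

B: The potential was fitted to ωB97M-V/def2-TZVPD.

A: Which shapes did the ring pass through?

B: A chair lies at the start and a twist-boat at the end. The total pucker of the ring goes from 0.56 Å in the chair to 0.53 Å in the transition structure and to 0.73 Å in the twist-boat.

A: Does the hydroxyl on C9 take part?

B: A turn about C9-O7 comes with the motion.

A: What did the step cost?

B: Numbers mean gas-phase electronic energy, measured from the starting form. The climb takes a barrier of 6.2 kcal/mol. One starting conformer lies behind the barrier.

A: And where does the path finish?

B: The end lies 1.3 kcal/mol above the start, and the twist-boat faces a return barrier of 4.9 kcal/mol.

A: How did the forecast fare?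

B: The forecast of 10.5 kcal/mol for the barrier was 4.3 kcal/mol too high. The guess of 4.8 kcal/mol for the end minus the start was 3.5 kcal/mol too high.

A: Other ways out of this chair, and the other chair, were not computed.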